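Two bonds have to be made in `COC(=O)[C:9](C)=[N+:6]=[N-:8].C/[N:1]=[CH:2]/CC(F)(F)F>>COC(=O)[C@:9]1(C)[N:6]=[N:8][N:1](C)[C@H:2]1CC(F)(F)F`: C9-C2 forms, and N8-N1 forms. As drawn, from left to right, this step is a 1,3-dipolar cycloaddition of a diazo compound to an imine. Nothing breaks outright: C9-N6 drops to a single bond, and C2-N1 drops to a single bond. The diazo compound `COC(=O)[C:9](C)=[N+:6]=[N-:8]` has its carbon end at C9, which carries a methyl group and a methyl ester group. C9 is double-bonded to N6, and N6 is double-bonded to the terminal N8. As drawn, N6 has the formal plus charge and N8 the formal minus charge. The imine `C/[N:1]=[CH:2]/CC(F)(F)F` has a methyl group on N1. Its carbon C2 carries one hydrogen and a methylene bearing a trifluoromethyl group. Across the carbon-nitrogen double bond, the methyl group and that methylene stand trans as drawn. The product `COC(=O)[C@:9]1(C)[N:6]=[N:8][N:1](C)[C@H:2]1CC(F)(F)F` has no formal charges and holds a new ring of five atoms: C9, N6, N8, N1 and C2. C9 now has four single bonds, to its methyl group, the ester carbon, N6 and C2, and it is a stereocentre. C2 is a stereocentre too, bearing its hydrogen, the methylene, N1 and C9. N1 now has three single bonds, to its methyl group, N8 and C2. Gas phase, electronic energies, barriers from the separated molecules; the geometries come from B3LYP-D3(BJ)/def2-SVP. This step's barrier reads 19.3 kcal/mol at B3LYP-D3(BJ)/def2-SVP and 22.7 kcal/mol at ωB97M-V/def2-TZVP, a move by +3.4 kcal/mol. The moves of 68 steps computed alike in its class have the median +3.1 kcal/mol; eight of ten are found in the span from +2.0 kcal/mol to +4.2 kcal/mol: this step lies inside that span. The ωB97M-V/def2-TZVP barrier of a next step computed alike is estimated from its B3LYP-D3(BJ)/def2-SVP barrier by adding the class's median, and 1.1 kcal/mol is the allowance: eight of ten or more of the steps counted came within the allowance. With no median added, this step's two barriers, 19.3 kcal/mol and 22.7 kcal/mol, are 3.4 kcal/mol apart; with the median added the sum reads 22.4 kcal/mol and misses by 0.3 kcal/mol: within the allowance. This step is not among the 68 steps counted.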